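Notes for later, structures before anything else. In `COC(=O)[C:5]#[N+:7][N-:9]C.CC(=O)[N:4]=[C:6]=[S:2]>>COC(=O)[c:5]1[n:7][n:9](C)/[c:6](=[N:4]/C(C)=O)[s:2]1` a methyl ester group sits on C5 and a methyl group sits on N9. C5 is triply bonded to N7, which carries the positive formal charge, and N9 carries the negative one. So the chain C5, N7, N9 has a substituent at each end and none in the middle. On the other molecule an acetyl group sits on N4, N4 is double-bonded to C6, and C6 is double-bonded to S2. So C6 is the middle atom of that chain and bears no substituent.

As drawn, from left to right, this step is a 1,3-dipolar cycloaddition of a nitrile imine to an isothiocyanate. Partner A is `C[N-:9][N+:7]#[C:5]C(=O)OC`, which bears C5, N7 and N9, and partner B is `CC(=O)[N:4]=[C:6]=[S:2]`, which bears S2, N4 and C6.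

Two bonds form as drawn: C5-S2 and N9-C6. Both ends of partner A reach the atom pair S2 and C6 of partner B, and N4 stays outside. The ring that closes has five atoms: C5, N7, N9, C6 and S2. In the product N4 hangs off C6 through a double bond and keeps its acetyl group, the ester group stays on C5 and the methyl group stays on N9. S2-C6 drops to a single bond, and C5-N7 drops to a double bond. The product carries no formal charges as drawn.

Questions to carry along. How stretched are the two new bonds at the saddle point? How much of the change in bonding has happened by then? Is one new bond further on than the other? Which partner hands electrons to which, and what does it cost to bend each one into shape? How high is the climb, and where does the step end?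

Geometry comes next. The optimised saddle point has a single imaginary frequency of 216i cm-1 and lengths of 2.72 Å for C5-S2 and 2.21 Å for N9-C6 at the transition state. The path ends with C5-S2 at 1.77 Å at the product end of the path and N9-C6 at 1.37 Å.

For progress along the path, a definition: by bond order is meant the Wiberg bond order in the IAO basis, by charge the IAO charge, at B3LYP-D3(BJ)/def2-SVP. In the calculation, C5-S2 has covered 16% of the way to its product bond order at the transition state, and N9-C6 has covered 21% of the way to its product bond order. N9-C6 and C5-S2 are about equally far along at the transition state. The saddle point is early, and along the path the bonds change in one stage.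

Now the electrons. Partner A has given up 0.14 e of charge at the transition state, and partner B has taken up 0.14 e of charge at the transition state. On the frontier orbitals, the gap from the HOMO of partner B to the LUMO of partner A at B3LYP-D3(BJ)/def2-SVP, 6.2 eV, is larger than the gap from the HOMO of partner A to the LUMO of partner B at B3LYP-D3(BJ)/def2-SVP, 4.7 eV.

Energies next, with one convention for them: unless something else is named, an energy here is an electronic energy at ωB97M-V/def2-TZVP on geometries from B3LYP-D3(BJ)/def2-SVP in the gas phase and a barrier is counted from the separated molecules. For the cost of bending, the calculation has this balance: the 8.7 kcal/mol of electronic energy to distort partner A, the 10.1 kcal/mol of electronic energy to distort partner B and the electronic interaction energy of -13.5 kcal/mol between them add up to the barrier of 5.3 kcal/mol in electronic energy above the separated molecules at B3LYP-D3(BJ)/def2-SVP in the gas phase.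

As for the height of the climb, on the geometries optimised at B3LYP-D3(BJ)/def2-SVP, the saddle point's and those of the minima on both sides, the barrier in electronic energy above the separated molecules in the gas phase comes to 5.3 kcal/mol at B3LYP-D3(BJ)/def2-SVP, 8.7 kcal/mol at M06-2X/6-311+G(d,p), 8.7 kcal/mol at ωB97X-D/def2-SVP, 11.9 kcal/mol at ωB97X-D/def2-TZVP and 8.8 kcal/mol at ωB97M-V/def2-TZVP.

And where does the step end? The calculation arrives at a reaction energy that comes to -77.6 kcal/mol in electronic energy between the separate, relaxed molecules of the two sides at ωB97M-V/def2-TZVP//B3LYP-D3(BJ)/def2-SVP in the gas phase.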